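`C/[N:3]=[C:2](\c1cccc(C#N)c1)[N:1]=[N+:4]=[N-:9]`

Start at C2, the one carbon among the reacting atoms. As drawn in `C/[N:3]=[C:2](\c1cccc(C#N)c1)[N:1]=[N+:4]=[N-:9]`, it has three neighbours: N3 through a double bond, N1 through a single bond, and a benzene ring through a single bond. N3 carries a methyl group and has no other substituent. N1 is the inner nitrogen of an azide group, the chain N1, N4, N9, which is drawn with two double bonds. N4 has a formal plus charge and the terminal N9 a formal minus charge. None of the reacting atoms carries a hydrogen.

The benzene ring has one other substituent, a cyano group, which stands meta to the ring carbon attached to C2. That group is bonded to none of the reacting atoms.

There is one molecule here and no partner, so everything happens within it. The terminal nitrogen of the azide group meets the methyl-bearing nitrogen: N3-N9 forms, and that is the one new bond. Nothing breaks. The chain has closed on itself. In the same step, with the product written in localised bonds, N3-C2 and N1-N4 drop to single bonds and C2-N1 rises to a double bond.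

The product is `C[n:3]1[c:2](-c2cccc(C#N)c2)[n:1][n:4][n:9]1`, a tetrazole and an isomer of the starting material. Its new ring has five members, one carbon and four nitrogens, and the formal charges are gone. The methyl group stays on N3, which is now a ring nitrogen. The benzene ring stays on C2, now the ring carbon between N3 and N1. So the two substituents sit on neighbouring ring atoms. The cyano group is untouched and keeps its meta position on the benzene ring.

As drawn, this reaction is an azide-tetrazole ring closure; a card of that class is counted over 34 such reactions that we have computed ourselves, each with a path that joins its two ends; all of them start from an N-methylimidoyl azide. A barrier counts from the minimum at the reactant end of the path; all energies are electronic, at ωB97M-V/def2-TZVP//B3LYP-D3(BJ)/def2-SVP in the gas phase. Eight of ten barriers of the card lie between 13.6 kcal/mol and 14.0 kcal/mol; the median is 13.8 kcal/mol. With each member left out in turn, the median of the others misses its barrier by 0.2 kcal/mol on the mean and comes within two kcal/mol for 100% of them. Left out in its turn, this reaction is given 13.8 kcal/mol. Computed for this reaction itself, the barrier is 13.9 kcal/mol. This barrier lies at the upper edge of the span in which eight of ten of the card's barriers lie. At 0.1 kcal/mol too low, the estimate's miss is about as large as the card's mean error of 0.2 kcal/mol. At the saddle point, N3-N9 measures 2.18 Å to 2.20 Å in eight of ten of the card's reactions, 2.19 Å by the card's estimate and 2.19 Å in the calculation. Judged by how far the bond changes have come, the transition state is early.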